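I begin at the reactant end, with two separate molecules. The reaction as drawn is `C1CC1[N+:2](=[CH2:8])[O-:5].Clc1cccc([C:7]#[CH:4])c1>>Clc1cccc([C:7]2=[CH:4][O:5][N:2](C3CC3)[CH2:8]2)c1`. As drawn, from left to right, this step is a 1,3-dipolar cycloaddition of a nitrone to an alkyne.

I take the left partner. `C1CC1[N+:2](=[CH2:8])[O-:5]` has N2 at its centre. N2 carries a formal plus charge and has three neighbours: the cyclopropyl ring, C8 through a double bond, and O5 through a single bond. O5 carries the formal minus charge. C8 is a methylene end.

Now the right partner, `Clc1cccc([C:7]#[CH:4])c1`. Its benzene ring carries chlorine and the alkyne, with one ring carbon between them. C7 is bonded to the ring. C4 is the terminal carbon and carries one hydrogen. C7-C4 is drawn as a triple bond.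

Now the product, `Clc1cccc([C:7]2=[CH:4][O:5][N:2](C3CC3)[CH2:8]2)c1`. I count the new ring: C7, C4, O5, N2, C8. That makes five atoms. Two bonds must form, C8-C7 and O5-C4. C8-N2 drops to a single bond. C7-C4 is drawn double here. The cyclopropyl ring stays on N2, and the chlorinated benzene ring stays on C7.

That settles the drawing. Now I fix my terms. By bond order is meant the Wiberg bond order in the IAO basis, by charge the IAO charge. What follows is electronic energy at B3LYP-D3(BJ)/def2-SVP in the gas phase, with each barrier counted from the complex of the two partners, wherever nothing else is named.

I follow the path from the reactant end. My eyes go to C8 and C7, and to O5 and C4. The point at 25% of the stretch of the path in which the bonds change has an electronic energy at B3LYP-D3(BJ)/def2-SVP in the gas phase of 13.1 kcal/mol above the complex of the two partners, with 2.47 Å for C8-C7 (bond order 0.13), 2.22 Å for O5-C4 (0.17).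

Where on the way does the transition state lie? The transition state lies at 44% of the stretch of the path in which the bonds change. And how far have the bond changes come there? Judged by how far the bond changes have come at the transition state, 33% on average (under 40% early, over 60% late), the transition state is early; the per cent of the stretch says where it lies on the way, which is another measure. How high is this saddle? The calculation gives a barrier of 16.8 kcal/mol above the complex of the two partners, in electronic energy at B3LYP-D3(BJ)/def2-SVP in the gas phase. A second calculation gives a barrier of 19.2 kcal/mol above the complex of the two partners, in electronic energy at ωB97M-V/def2-TZVP//B3LYP-D3(BJ)/def2-SVP in the gas phase.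

Now I want the order of events. Do C8-C7 and O5-C4 change together, or one after the other? Along the path C8-C7 and O5-C4 change together. Is either bond ahead at the transition state? O5-C4 and C8-C7 are about equally far along at the transition state. Where is each bond half changed? C8-C7 is half changed at 55% of the stretch of the path in which the bonds change, and O5-C4 is half changed at 56% of that stretch. The path has a single stage.

I return to C8-C7 and O5-C4. The point at 75% of the stretch of the path in which the bonds change has an electronic energy at B3LYP-D3(BJ)/def2-SVP in the gas phase of 3.6 kcal/mol below the complex of the two partners, with 1.80 Å for C8-C7 (bond order 0.79), 1.68 Å for O5-C4 (0.80).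

From the point at 75% of that stretch the energy has 37.3 kcal/mol yet to fall to the minimum at the product end of the path. For the whole step I note a reaction energy that comes to -40.9 kcal/mol between the minima at the two ends of the path, in electronic energy at B3LYP-D3(BJ)/def2-SVP in the gas phase.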